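`Fc1cc(F)cc([N+:6](=[CH2:5])[CH-:2]/[CH:1]=[CH:3]\[CH3:7])c1`

The bond to be made is H7-C5, the bond to be broken is H7-C7, and you can find both in the reaction as drawn: `Fc1cc(F)cc([N+:6](=[CH2:5])[CH-:2]/[CH:1]=[CH:3]\[CH3:7])c1>>Fc1cc(F)cc([N:6]([CH3:5])/[CH:2]=[CH:1]\[CH:3]=[CH2:7])c1`. The step drawn here, read from left to right, is a [1,6] shift of hydrogen from a methyl group, cis to the dipole on the far carbon of the vinyl group, to the methylene end of a vinyl azomethine ylide, giving an N-methyl-1-aminodiene.

What is the molecule on the left? It is a vinyl azomethine ylide, with a formal positive charge on N6 and a formal negative charge on C2. N6 has three partners: C5 through a double bond, C2, and an aryl ring with a fluorine atom at each meta position. C5 is a methylene end with two hydrogens. C2 is joined to C1, C1 is double-bonded to C3, and C3 bears the methyl carbon C7, which holds H7 among its three hydrogens.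

And the molecule on the right? It is an aminodiene with no formal charges. H7 passes from C7 to C5, and C5 is now a methyl group on N6. C7 is a terminal methylene with two hydrogens. N6-C5 drops to a single bond, and C7-C3 rises to a double bond. C1-C2 rises to a double bond, and C3-C1 drops to a single bond. The double bond between C1 and C2 is drawn cis, with N6 and C3 on the same side.

Both levels are run on one set of geometries, from B3LYP-D3(BJ)/def2-SVP; by reaction energy is meant the difference between the reactant and the product, each at its lowest located minimum; the energies are electronic, in the gas phase. This step's reaction energy is -31.0 kcal/mol at M06-2X/def2-TZVP and -32.0 kcal/mol at ωB97M-V/def2-TZVP: a shift of -1.0 kcal/mol. For this class (127 counted steps), the median shift is -1.7 kcal/mol, with eight of ten between -2.6 kcal/mol and -1.0 kcal/mol; among those counted, this step lies at the upper end of that span. With a further step of this class in hand, the reaction energy at ωB97M-V/def2-TZVP is estimated as the one at M06-2X/def2-TZVP less 1.7 kcal/mol, usually to within 0.9 kcal/mol (how far that span reaches from its median); the margin tells how well the one level can stand in for the other in this class, not how accurate either is; in this class the margin exceeds half of the median shift (0.9 kcal/mol against 1.7 kcal/mol): eight of ten counted steps shift the same way, by anything from -2.6 kcal/mol to -1.0 kcal/mol, so the rule gives the direction rather than the size. This step by the rule: -31.0 kcal/mol less 1.7 kcal/mol comes to -32.7 kcal/mol, against -32.0 kcal/mol at ωB97M-V/def2-TZVP, 0.7 kcal/mol away, inside the margin; if the 1.7 kcal/mol is left out, the gap comes to 1.0 kcal/mol.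

How often such an estimate holds was counted on some computed cases of the class; for further cases it may hold less often.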